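Start with the two molecules and with what hangs on them. In `ClC=[C:1]=[O:7]` you see C1 joined by a double bond to O7, and by a second double bond to a carbon that bears one chlorine and one hydrogen. In `O=[C:6]=[CH:9]C(F)(F)F` you see C6 joined by a double bond to an unlabelled oxygen, and by a second double bond to C9, which bears one hydrogen and the trifluoromethyl group. So both molecules are ketenes, each with a central carbon that has two double bonds. Now the whole reaction as drawn: `ClC=[C:1]=[O:7].O=[C:6]=[CH:9]C(F)(F)F>>O=[C:6]1[O:7]/[C:1](=C\Cl)[C@H:9]1C(F)(F)F`.

What do you find on the right-hand side? The product holds a four-membered ring of three carbons and one oxygen. Walk round it and you meet C6, O7, C1 and C9, and C9 is bonded to C6 again. C6 still has its double bond to the unlabelled oxygen, so with O7 beside it you are looking at a cyclic ester. C1 still has its double bond to the carbon with the chlorine, and that double bond now stands outside the ring. C9 still bears its hydrogen and the trifluoromethyl group, and it is drawn as a stereocentre.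

Which bonds must change to get there? C9-C1 forms. C6-O7 forms. C9-C6 drops to a single bond, and C1-O7 drops to a single bond. Notice what each ketene gives up: the chloroketene spends its carbon-oxygen double bond, the other ketene spends its carbon-carbon double bond, and each keeps its second double bond.

How high is the barrier to this ring closure? Energies are electronic, at B3LYP-D3(BJ)/def2-SVP; the barrier is counted from the complex of the two partners; each number in a solvent rests on single points at the gas-phase geometries and is set against the gas phase; 0.5 kcal/mol or less counts as about the same. The calculation finds a barrier of 24.3 kcal/mol in the gas phase for the step. In acetonitrile the conductor-like model lowers the barrier by 6.2 kcal/mol and SMD lowers it by 5.9 kcal/mol. In toluene the conductor-like model lowers the barrier by 3.2 kcal/mol and SMD lowers it by 2.3 kcal/mol. Acetonitrile leaves the barrier 3.0 kcal/mol below where toluene leaves it, both in the conductor-like model. By charge is meant the IAO charge.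

The labelled atoms, as drawn, are C1 and C6, the central carbons of the two ketenes, C9, the carbon with the trifluoromethyl group, and O7, the oxygen on C1; at them C9-C1 forms, C6-O7 forms, C9-C6 drops to a single bond and C1-O7 drops to a single bond. At the transition state the labelled atoms bear about as much charge, signs aside, as at the reactant end of the path. In every 100 steps computed alike whose labelled atoms bear about as much charge, signs aside, at the transition state, acetonitrile in the conductor-like model lowers the barrier in 51, raises it in 16 and leaves it about the same in 33: this step belongs to the 51 with the lower barrier; in SMD acetonitrile lowers this step's barrier.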